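The bonds to make in `CO/[CH:5]=[CH:2]/[CH:8]=[CH2:3].C=CC(=O)[CH:7]=[CH2:9]>>C=CC(=O)[C@@H:7]1[CH2:3][CH:8]=[CH:2][C@@H:5](OC)[CH2:9]1` are C3-C7 and C5-C9, and they link two open-chain molecules. The diene is a chain of four carbons in the order C3, C8, C2, C5: C3 is a bare methylene end, and C5 carries a methoxy group through its oxygen, on a double bond drawn trans. The partner is divinyl ketone, a carbonyl group with a vinyl group on each side. One of the two vinyl groups reacts: C7 is the carbon bonded directly to the carbonyl carbon, and C9 is the bare methylene end beyond it. In the diene, C3-C8 and C2-C5 each drop to a single bond, and C8-C2 rises to a double bond. In the partner, C7-C9 drops to a single bond. The reacting atoms form a ring of six atoms at the transition state, which is exo, with the carbonyl group on C7 s-cis. The product has a new ring of six carbons, in which C5 now bears the methoxy group and one hydrogen, and C7 bears one hydrogen and the carbonyl group with its remaining vinyl group, with C9 as the methylene between them.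

For this reaction's class there is a card (the numbers of one class's reactions, counted together), made from 50 reactions that we computed ourselves; as drawn, each is a Diels-Alder reaction; they all pair itaconic anhydride or a monosubstituted alkene with a 1-substituted or 2-substituted open-chain diene, or a 1,1-disubstituted alkene with a 2-substituted one; where a reaction has more than one path, the card counts the one that puts the dienophile's carbonyl group on its double bond exo (away from the diene's inner carbons) and places the carbon that bears it 1,3 to the diene's substituted carbon on the new ring. The setting: electronic energy, ωB97M-V/def2-TZVP//B3LYP-D3(BJ)/def2-SVP, the gas phase; a barrier is measured from the separated molecules. The card's barriers: median 16.7 kcal/mol; eight in ten from 15.3 kcal/mol to 22.0 kcal/mol. As an estimate for a member left out, the median of the others has a mean absolute error of 2.0 kcal/mol; for 72% of the members it lies within two kcal/mol. The estimate for this reaction is 16.7 kcal/mol: the median of the members beside it. 16.7 kcal/mol is the barrier from this reaction's own calculation. That lies inside the span of the card's middle eight tenths. The estimate came out exactly right, to the tenth; the card's mean error is 2.0 kcal/mol. The two forming bonds go by length on the card: the shorter of each reaction with the shorter ones, the longer with the longer; at the saddle point, the shorter forming bond (C5-C9 here) spans 2.05 Å to 2.13 Å over the card's middle eight tenths, is estimated at 2.10 Å and calculated at 2.08 Å; the longer forming bond (C3-C7 here) spans 2.39 Å to 2.50 Å over the card's middle eight tenths, is estimated at 2.46 Å and calculated at 2.39 Å.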